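The bond to be made in `COC(=O)C[C:1]([C-:3](C#N)[N+:8](C1CC1)=[CH2:9])=[O:7]>>COC(=O)C[C:1]1=[C:3](C#N)[N:8](C2CC2)[CH2:9][O:7]1` is C9-O7; the drawing marks none as broken. On the left, C1 is a carbonyl carbon: it holds O7 by a double bond and carries a methylene group that leads to the ester group. C1 is joined to C3, which bears the cyano group and a formal negative charge. C3 is joined to N8, which bears the cyclopropyl group and a formal positive charge, and N8 is double-bonded to the methylene carbon C9. O7, C1, C3, N8 and C9 thus make up a chain, so a bond between its two ends closes a ring. The product as drawn has a five-membered ring holding one oxygen and one nitrogen. On the right, O7 is bonded to both C1 and C9, and N8 to C3, C9 and the cyclopropyl group. In that structure C3-C1 rises to a double bond, while N8-C9 and C1-O7 each drop to a single bond. The formal charges on C3 and N8 are gone. The ester side chain stays on C1, the cyano group on C3 and the cyclopropyl group on N8. The step drawn here, read from left to right, is a ring closure of an acyl azomethine ylide to a 4-oxazoline.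

The drawing leaves open what the closure costs and how the change in C9-O7 is spread along the path. As to energies, what follows is electronic energy at B3LYP-D3(BJ)/def2-SVP in the gas phase, with each barrier counted from the minimum at the reactant end of the path, wherever nothing else is named. Throughout, bond orders are Wiberg bond orders in the IAO basis. The path has a single stage.

The pair to watch is C9 and O7, the two ends of the chain: in the calculation, once 2% of the stretch of the path in which the bonds change lies behind, the electronic energy at B3LYP-D3(BJ)/def2-SVP in the gas phase has come to 1.9 kcal/mol above the minimum at the reactant end of the path; C9-O7 measures 2.44 Å (bond order 0.13). Where does the transition state lie? The transition state comes at 53% of the stretch of the path in which the bonds change. How high does it stand? The calculation gives a 4.8 kcal/mol barrier in electronic energy above the minimum at the reactant end of the path at B3LYP-D3(BJ)/def2-SVP in the gas phase. Beside it stands a 3.5 kcal/mol barrier in electronic energy above the minimum at the reactant end of the path at ωB97M-V/def2-TZVP//B3LYP-D3(BJ)/def2-SVP in the gas phase. How far has the forming bond C9-O7 come at that point? At the transition state the forming bond stands at 39% of its change in bond order; under 40% counts as early and over 60% as late, so it is early; the per cent of the stretch measures something else, the place on the way. And where along the stretch does C9-O7 reach the middle of its change? C9-O7 has made half of its change by 62% of the stretch of the path in which the bonds change.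

Return now to C9 and O7: once 74% of the stretch of the path in which the bonds change lies behind, the electronic energy at B3LYP-D3(BJ)/def2-SVP in the gas phase has come to 2.7 kcal/mol above the minimum at the reactant end of the path; C9-O7 measures 1.77 Å (bond order 0.61). From the point at 74% of that stretch the energy has 8.0 kcal/mol yet to fall to the minimum at the product end of the path. For the step as drawn, the computed result is a reaction energy of -5.3 kcal/mol in electronic energy between the minima at the two ends of the path at B3LYP-D3(BJ)/def2-SVP in the gas phase.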